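`CC(C)[C:5]#[N+:3][O-:4].C[C:8]#[C:9]CO>>CC(C)[c:5]1[n:3][o:4][c:8](C)[c:9]1CO`

`CC(C)[C:5]#[N+:3][O-:4].C[C:8]#[C:9]Br>>CC(C)[c:5]1[n:3][o:4][c:8](C)[c:9]1Br`

Read from left to right, both reactions drawn here are of one class: each is a 1,3-dipolar cycloaddition of a nitrile oxide to an alkyne.

Both reactions start from the same nitrile oxide: an isopropyl group sits on C5, a triple bond joins C5 to N3, N3 carries a formal positive charge, and O4, bonded to N3, carries a formal negative charge. Both alkynes carry a methyl group on C8, and their triple bond joins C8 to C9. Two bonds form in each reaction: C5-C9 links the nitrile oxide carbon to one alkyne carbon, and O4-C8 links the nitrile oxide oxygen to the other. No bond is drawn as breaking. C5-N3 and C9-C8, triple bonds in the reactants, are ring bonds in the product. The one group that differs stands on C9, an atom that gains a bond: the hydroxymethyl member has a hydroxymethyl group there, attached through its methylene carbon, and the bromo member has a bromine atom. Each product is an isoxazole, a five-membered ring of C5, N3, O4, C8 and C9. In it the isopropyl group stays on C5, the methyl group on C8, and the varied group on C9.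

The level B3LYP-D3(BJ)/def2-SVP and the gas phase apply to every barrier here; the zero of both barriers is the separated molecules; no lower barrier is named where the two lie within 1.0 kcal/mol; each structure is optimised at B3LYP-D3(BJ)/def2-SVP, and the harmonic frequencies are computed on it at the same level; 298.15 K and 1 atm, ideal gas, are the conditions of the free energies; from two separated molecules a barrier in free energy also counts the free motion that is lost when the two move as one at the saddle point, which the electronic energy leaves out. The hydroxymethyl member comes to a barrier of 10.6 kcal/mol in electronic energy, the bromo member to one of 10.0 kcal/mol; at 0.6 kcal/mol apart the two are too close to call. In free energy the calculation gives 25.2 kcal/mol for the hydroxymethyl member and 22.4 kcal/mol for the bromo member; the bromo member's is the lower by 2.8 kcal/mol. Between electronic energy and free energy the two barriers move by +14.6 kcal/mol (the hydroxymethyl member) and +12.4 kcal/mol (the bromo member); with its sign, as the bromo member's barrier less the hydroxymethyl member's, the gap reads -0.6 kcal/mol and then -2.8 kcal/mol: a move of 2.2 kcal/mol. Taking the counted pairs of the class together, 244 pairs of 171 reactions, by size, the median move is 12.2 kcal/mol for a barrier and 0.6 kcal/mol for a gap, and eight gaps of ten move by 1.3 kcal/mol or less; taken over the 130 pairs whose gap is called in electronic energy: the same order in free energy in 106, the other order in 1, too close to call in 23; the class's count takes in this pair too. With a further pair of the class in view, carry the gap over from electronic energy to free energy unchanged and allow 1.3 kcal/mol, which covers eight cases of ten; a barrier by itself moves by 12.2 kcal/mol in the median, at least twice as far as a gap (0.6 kcal/mol); how true the harmonic treatment is lies outside these numbers. For this pair the gap's move is 2.2 kcal/mol: beyond the 1.3 kcal/mol that covers eight cases of ten; the order of the two is too close to call in electronic energy and called in free energy, with the bromo member the lower.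

How often such an estimate holds was counted on some computed cases of the class; for further cases it may hold less often.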